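Look at this step with me and read it from the structures: `C[c:5]1[n:10][n:4][cH:8][n:11][n:9]1.CC(=O)N(C)[CH:6]=[CH2:1]>>CC(=O)N(C)[C@H:6]1[C@@:5]2(C)[N:10]=[N:4][C@H:8]([N:11]=[N:9]2)[CH2:1]1`.

On seeing the two structures, the forecaster reasoned that the ring would serve as the electron-poor diene across C5 and C8, and that the alkene would supply the electron-rich pair C6 and C1. The step drawn here, read from left to right, is a Diels-Alder reaction of an azine with an alkene. Partner A is `C[c:5]1[n:10][n:4][cH:8][n:11][n:9]1`, which bears N4, C5, C8, N9, N10 and N11, and partner B is `[CH2:1]=[CH:6]N(C)C(C)=O`, which bears C1 and C6.

Now read the substituents off the drawing, as you would at the board. The amide nitrogen sits on C6, C5 carries a methyl group and C8 carries a hydrogen. Two carbon-carbon bonds must form, C5-C6 and C8-C1.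

What should those groups do to the two contacts? The forecaster expected the amide nitrogen to push electron density onto C1, which would make C1 the nucleophilic end of the alkene. C8-C1 should then be the tight contact at the transition state, because it would join that carbon to the more accessible ring carbon. C5-C6 should stay much longer, since the nitrogen would stabilise C6 as a cationic centre and the methyl group would raise the cost of close approach.

Where on the path should the saddle point lie? The forecaster reasoned that a strongly exothermic step should have an early transition state.

And how high should it lie? The forecaster judged that the methylated ring would be only modestly activated and that the alkene would be a good but unexceptional donor; it reasoned from these two points to a figure for the barrier.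

Now turn to the calculation. The optimised saddle point carries a single imaginary frequency of 490i cm-1, and the path has a single stage.

Take the contact at the methyl-bearing carbon: the structure has a C5-C6 distance of 2.41 Å at the transition state. The forecast of 2.60 Å for C5-C6 came out 0.19 Å too long.

Now the contact at the other ring carbon, where you find a C8-C1 distance of 1.95 Å. The forecast of 2.15 Å for C8-C1 came out 0.20 Å too long.

For scale, look at the product, which shows a C5-C6 distance of 1.58 Å at the product end of the path and a C8-C1 distance of 1.55 Å.

Charges are IAO charges and bond orders are Wiberg bond orders in the IAO basis, at B3LYP-D3(BJ)/def2-SVP. How far have the two new bonds come, then? The bond order of C8-C1 at the transition state, 0.50, is larger than that of C5-C6, 0.23. In the ring you can read N9-N11 with a bond order of 1.60 at the transition state and N10-N4 with a bond order of 1.57. C5-C6 has covered 26% of the way to its product bond order, and C8-C1 has covered 52% of the way to its product bond order. On average the two forming bonds stand at 39% of their change in bond order. The blind forecast that the transition state would be early holds: the transition state is early.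

What remains is the energy. Here the level is ωB97M-V/def2-TZVP//B3LYP-D3(BJ)/def2-SVP in the gas phase, energies are told in electronic energy and a barrier is measured from the separated molecules, save where something else is named. What does it cost the partners to take up this shape? The electronic distortion energy of partner B at B3LYP-D3(BJ)/def2-SVP in the gas phase, 12.3 kcal/mol, is smaller than that of partner A, 21.1 kcal/mol. Once distorted, the two partners show an electronic interaction energy of -23.8 kcal/mol between the two distorted partners at the transition state at B3LYP-D3(BJ)/def2-SVP in the gas phase. The step as a whole comes out with a reaction energy that comes to -20.7 kcal/mol between the separate, relaxed molecules of the two sides, in electronic energy at ωB97M-V/def2-TZVP//B3LYP-D3(BJ)/def2-SVP in the gas phase.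

So how high is the pass? With the saddle point and the minima on both sides kept as optimised at B3LYP-D3(BJ)/def2-SVP, the barrier in electronic energy above the separated molecules in the gas phase comes to 9.5 kcal/mol at B3LYP-D3(BJ)/def2-SVP, 12.0 kcal/mol at M06-2X/6-311+G(d,p), 15.3 kcal/mol at M06-2X/def2-TZVP, 12.5 kcal/mol at ωB97X-D/def2-SVP and 15.6 kcal/mol at ωB97M-V/def2-TZVP. The blind forecast of 16.0 kcal/mol for the barrier in electronic energy above the separated molecules at ωB97M-V/def2-TZVP//B3LYP-D3(BJ)/def2-SVP in the gas phase came out 0.4 kcal/mol too high, which counts as a hit.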